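`C1[C@H](C[C@H]2[CH2:1][N:2]([CH2:4][C@@H]12)[C:6]([N:5]1CCOCC1)=[O:3])NCC(=O)N1[C@@H](CCC1)C#N`

A: The part that moves is the bond C6-N2 in this molecule: `C1[C@H](C[C@H]2[CH2:1][N:2]([CH2:4][C@@H]12)[C:6]([N:5]1CCOCC1)=[O:3])NCC(=O)N1[C@@H](CCC1)C#N`.

B: No bond forms or breaks: this is a turn about the carbon-nitrogen bond of a urea.

A: C6 carries the carbonyl oxygen O3 and the morpholine nitrogen N5. Across the bond, N2 sits in a saturated ring between the methylene carbons C1 and C4. That ring is fused to a cyclopentane, and from the cyclopentane an amine arm leads through a glycyl unit to a pyrrolidine bearing a nitrile.

B: OrbMol v2 (a neural network potential) gave energies and structures.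

A: Picture the turn, then. The carbonyl group and the morpholine swing as a unit against the ring on N2, and the fused skeleton with its long arm stays behind the ring. Which of the ring carbons beside N2 faces O3, and does that change?

B: C1 and C4 trade places: C1 is on the side of O3 at the outset, C4 at the finish. At the top the dihedral angle O3-C6-N2-C4 comes to 57°; it is about 135° at the outset and about 0° at the finish. At the top the torsion angle O3-C6-N2-C1 comes to -58°; it is about 0° at the outset and about -135° at the finish.

A: Where do those carbons sit midway along the path?

B: At the top C1 and C4 straddle the carbonyl plane and lean toward O3.

A: Does the turning bond stretch on the way, and does N2 keep its shape?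

B: C6-N2 stands at 1.44 Å at the top, against 1.39 Å at the outset and 1.39 Å at the finish. The sum of the three bond angles at N2 moves from 345° through about 325° at the top to 344°.

A: Does the morpholine stay still, and what happens to the other bonds at C6?

B: C6-N5 turns as well on the way. C6-N5 is 1.38 Å at the outset, 1.36 Å at the top and 1.39 Å at the finish. C6-O3 is 1.22 Å at all three points.

A: What stands behind these figures?

B: OrbMol v2 was trained to match ωB97M-V in def2-TZVPD.

A: How tall is the barrier?

B: Barriers count from the starting form, as gas-phase electronic energy, unless said otherwise. The path crosses a saddle point 6.3 kcal/mol above the start in electronic energy, and the thermal correction gives 6.4 kcal/mol as the free energy of activation at 298 K and one atmosphere (low modes after Grimme). The path began from a single starting conformer.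

A: How do the ends compare, given that the drawing shows them alike?

B: The end minus the start comes to 0.4 kcal/mol in electronic energy, and the two count as level. In free energy at 298 K the end lies at 0.2 kcal/mol against the start.

A: Does the path cover both routes across the barrier?

B: Just one of the two ways over the top was calculated.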